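`c1ccc(O[C:2](/[CH:4]=[CH:5]\[CH:6]=[CH2:3])=[CH2:7])cc1`

One group changes. On C2, the phenoxy member, `C=C/C=C\C(=C)Oc1ccccc1`, carries a phenoxy group, bound through its oxygen, and the (trimethylsilyl)methyl member, `C=C/C=C\C(=C)C[Si](C)(C)C`, carries a (trimethylsilyl)methyl group, bound through a methylene carbon. The chain of six carbons and its three double bonds stay as they are.

The reaction is the same in both members, and the labels run the same way; for the phenoxy member it reads `c1ccc(O[C:2](/[CH:4]=[CH:5]\[CH:6]=[CH2:3])=[CH2:7])cc1>>c1ccc(O[C:2]2=[CH:4][CH:5]=[CH:6][CH2:3][CH2:7]2)cc1`. The two ends of the chain meet: C3-C7 forms. The product has a six-membered ring, and its double bonds have moved along the chain.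

Where does the group sit relative to all this? It stands on a reacting atom. C2-C7 drops to a single bond, and C4-C2 rises to a double bond. C7, the atom bonded to C2, is also one end of the new bond.

That leaves several open questions. How high is the barrier with each group on C2? What charge sits on C7 at each transition state, and what charge on C3, at the other end of the chain? Where does each member end up once the ring has closed?

The barrier comes in here, and with it the convention for all energies in this text: unless something else is named, an energy here is an electronic energy at ωB97M-V/def2-TZVP on geometries from B3LYP-D3(BJ)/def2-SVP in the gas phase, and a barrier is counted from the reactant at its lowest located minimum. In the calculation, from the phenoxy member to the (trimethylsilyl)methyl member the barrier in electronic energy above the reactant at its lowest located minimum at ωB97M-V/def2-TZVP//B3LYP-D3(BJ)/def2-SVP in the gas phase goes down by 2.3 kcal/mol, from 29.3 kcal/mol to 27.0 kcal/mol.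

Now to the two transition states. For the charges, by bond order is meant the Wiberg bond order in the IAO basis, by charge the IAO charge, at B3LYP-D3(BJ)/def2-SVP. As for the position of the saddle point along the path, the transition state is central in both members.

The new bond is the one to inspect, beginning with C7, its end on the carbon that bears the group. What charge does that atom carry? Computed side by side, the charge on C7 at the transition state of the phenoxy member, -0.31 e, is more negative than that at the transition state of the (trimethylsilyl)methyl member, -0.28 e.

The partner of C7 in the new bond is C3, at the other end of the chain. For this atom the calculation finds that the charge on C3 at the transition state of the phenoxy member, -0.26 e, and that at the transition state of the (trimethylsilyl)methyl member, -0.27 e, are about the same.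

Where does the step end? Both products are rings with the group still on C2, now a carbon of the C4-C2 double bond. For the closed rings, the reaction energy in electronic energy between the separate, relaxed molecules of the two sides at ωB97M-V/def2-TZVP//B3LYP-D3(BJ)/def2-SVP in the gas phase for the (trimethylsilyl)methyl member, -23.1 kcal/mol, is lower than that for the phenoxy member, -21.7 kcal/mol.

One last look at the barriers, this time with the method that supplied the geometries: the barrier in electronic energy above the reactant at its lowest located minimum at B3LYP-D3(BJ)/def2-SVP in the gas phase for the phenoxy member, 26.9 kcal/mol, is higher than that for the (trimethylsilyl)methyl member, 23.4 kcal/mol.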